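The groups at the reacting atoms can be read straight off the drawing: `CC(=O)[N-:7]/[N+:8](C)=[N:9]/C.C1CC1[CH:6]=[CH2:5]>>CC(=O)[N:7]1[N:8](C)[N:9](C)[CH2:5][C@@H:6]1C1CC1`. As drawn, from left to right, this step is a 1,3-dipolar cycloaddition of an azimine to an alkene. In the azimine `CC(=O)[N-:7]/[N+:8](C)=[N:9]/C`, three nitrogens form a chain: N7 at one end carries the acetyl group and the negative charge, N8 in the middle carries a methyl group and the positive charge, and N9 at the other end carries a methyl group and is double-bonded to N8. In the alkene `C1CC1[CH:6]=[CH2:5]`, C5 is a bare methylene end, and C6 bears one hydrogen and the cyclopropyl group. Two bonds form: N9-C5 joins the methyl-bearing end of the chain to the methylene end, and N7-C6 joins the acetyl-bearing end to the carbon with the cyclopropyl group. N9-N8 drops to a single bond, and C5-C6 drops to a single bond. The product `CC(=O)[N:7]1[C@@H:6](C2CC2)[CH2:5][N:9](C)[N:8]1C` has a new five-membered ring of three nitrogens and two carbons, neutral at N7 and N8, with C5 now a ring methylene and C6 a ring carbon bearing the cyclopropyl group and one hydrogen. The two barriers are taken from the separated molecules; one level serves throughout, B3LYP-D3(BJ)/def2-SVP in the gas phase, for geometries and harmonic frequencies too; in this class two molecules meet at the saddle point. The zero-point energy is the vibrational energy left at absolute zero; the saddle point's share less the starting point's is added to the electronic barrier. For this step the calculation gives 5.4 kcal/mol in electronic energy and 7.4 kcal/mol with zero-point energy: its correction is +2.0 kcal/mol. In the 198 steps counted for this class the median correction is +1.6 kcal/mol, four in five from +1.2 kcal/mol to +2.0 kcal/mol; this step's correction lies at the upper end of that range. Adding 1.6 kcal/mol to the electronic barrier of each of these steps gave the one with zero-point energy to within 0.4 kcal/mol in at least four cases in five: the margin to keep. Applied here the rule yields 7.0 kcal/mol, the calculation 7.4 kcal/mol; that leaves 0.4 kcal/mol, which is inside the margin. With the geometries unchanged, a better level, ωB97M-V/def2-TZVP, gives this step an electronic barrier of 12.8 kcal/mol.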